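The groups at the reacting atoms can be read off the reaction as drawn: `CC[C@@:9]1(c2ncco2)[CH2:3][C:1](=O)[O:4]1>>CC[C:9](c1ncco1)=[CH2:3].O=[C:1]=[O:4]`. As drawn, from left to right, this step is a loss of carbon dioxide from a beta-lactone ([2+2] cycloreversion to an alkene).

The reactant `CC[C@@:9]1(c2ncco2)[CH2:3][C:1](=O)[O:4]1` is a single molecule built around a ring of four atoms: C9, C3, C1 and O4. C1 is the carbonyl carbon of the lactone; it bears an exocyclic oxygen by a double bond and is joined to O4 and C3 by single bonds. C3 is a methylene carbon with two hydrogens, bonded to C1 and C9, and it carries no further substituent. O4 is the ring oxygen, bonded to C1 and C9. C9 has no hydrogen, and its four bonds go to O4, to C3, to the methylene carbon of an ethyl group and to a carbon of an oxazole ring. That oxazole carbon stands between the nitrogen and the oxygen of the five-membered ring. C9 is drawn as a stereocentre, the one stereocentre of the reactant.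

Two bonds of the four-membered ring break: C3-C1 and C9-O4. They lie opposite each other in the ring, so the ring comes apart into two fragments of two ring atoms each, C9 with C3 and C1 with O4. C3-C9 rises to a double bond, and O4-C1 rises to a double bond. The alkene `[CH2:3]=[C:9](CC)c1ncco1` ends in a methylene at C3, while C9 bears the ethyl group and the oxazole ring, and this product carries no stereocentre. C1 departs in `O=[C:1]=[O:4]`, with O4 as one of its two oxygens.

Electronic energies in the gas phase, barriers from the reactant at its lowest located minimum; both levels on geometries from B3LYP-D3(BJ)/def2-SVP. 29.3 kcal/mol at B3LYP-D3(BJ)/def2-SVP, 26.5 kcal/mol at B3LYP-D3(BJ)/def2-TZVP: this step's barrier moves by -2.8 kcal/mol between the two. That move has a median of -3.1 kcal/mol in its class (166 steps computed alike) and runs from -3.9 kcal/mol to -2.3 kcal/mol in eight of ten: this step lies inside that span. In eight of ten or more of these steps the class's median, added to the barrier at B3LYP-D3(BJ)/def2-SVP, gave the barrier at B3LYP-D3(BJ)/def2-TZVP to within 0.8 kcal/mol: on a next step of the class computed alike allow for that much. For this step too the sum came within the allowance: 26.2 kcal/mol, 0.3 kcal/mol from its barrier at B3LYP-D3(BJ)/def2-TZVP. This step's barrier is better taken from ωB97M-V/def2-TZVP, which on the same geometries gives 38.2 kcal/mol.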